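The step under discussion is drawn as `CCC[C:4]#[N+:6][S-:7].C[C:9](C)=[N:5]C(F)(F)F>>CCC[C:4]1=[N:6][S:7][C:9](C)(C)[N:5]1C(F)(F)F`. In one molecule, C4 carries a propyl chain and a triple bond to N6, and N6 carries S7, with the formal positive charge on N6 and the formal negative charge on S7. In the other, C9 carries two methyl groups and a double bond to N5, and N5 carries a trifluoromethyl group. As drawn, from left to right, this step is a 1,3-dipolar cycloaddition of a nitrile sulfide to an imine. Partner A is `CCC[C:4]#[N+:6][S-:7]`, which bears C4, N6 and S7, and partner B is `C[C:9](C)=[N:5]C(F)(F)F`, which bears N5 and C9.

Two bonds form, C4-N5 and S7-C9. N5-C9 drops to a single bond, and C4 ends doubly bonded to N6. The product as drawn contains a five-membered ring. How long are the two forming bonds at the saddle point, and where does that point lie between the two ends of the path? Which partner gives up electrons, and what does it cost to bend each partner into shape?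

The optimised saddle point has lengths of 2.10 Å for C4-N5 and 2.55 Å for S7-C9 at the transition state. The product end supplies the comparison, with C4-N5 measuring 1.42 Å at the product end of the path and S7-C9 measuring 1.88 Å. For the bond changes, by bond order is meant the Wiberg bond order in the IAO basis, by charge the IAO charge, at B3LYP-D3(BJ)/def2-SVP. How far has each forming bond come? The bond order of C4-N5 at the transition state, 0.31, and that of S7-C9, 0.34, are about the same. C4-N5 has covered 29% of the way to its product bond order at the transition state, and S7-C9 has covered 37% of the way to its product bond order. The two multiple bonds of the partners appear as C4-N6 with a bond order of 2.22 and N5-C9 with a bond order of 1.47. The saddle point is early, and the path has a single stage.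

Which way does charge move? Partner A has given up 0.08 e of charge at the transition state, and partner B has taken up 0.08 e of charge at the transition state. On the orbital side, the gap from the HOMO of partner A to the LUMO of partner B at B3LYP-D3(BJ)/def2-SVP, 4.5 eV, is smaller than the gap from the HOMO of partner B to the LUMO of partner A at B3LYP-D3(BJ)/def2-SVP, 7.5 eV.

The discussion now turns to energies. What follows is electronic energy at PBE0-D3(BJ)/def2-TZVP on geometries from B3LYP-D3(BJ)/def2-SVP in the gas phase, with each barrier counted from the separated molecules, wherever nothing else is named. What does the bending cost each partner? The electronic distortion energy of partner B at B3LYP-D3(BJ)/def2-SVP in the gas phase, 7.5 kcal/mol, is smaller than that of partner A, 19.2 kcal/mol. Opposite these costs stands an electronic interaction energy of -27.5 kcal/mol between the two distorted partners at the transition state at B3LYP-D3(BJ)/def2-SVP in the gas phase.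

How high is the step? Keeping the structures of the saddle point and of the minima on both sides as B3LYP-D3(BJ)/def2-SVP gave them, the barrier in electronic energy above the separated molecules in the gas phase is 12.1 kcal/mol at B3LYP/6-31G(d), 7.1 kcal/mol at M06-2X/def2-TZVP and 4.2 kcal/mol at PBE0-D3(BJ)/def2-TZVP. Where does it end? The calculation arrives at a reaction energy that comes to -40.6 kcal/mol between the separate, relaxed molecules of the two sides, in electronic energy at PBE0-D3(BJ)/def2-TZVP//B3LYP-D3(BJ)/def2-SVP in the gas phase.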